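In `[CH3:2][C:6][Br:3]>>[CH2:2]=[CH:6][Br:3]`, the bond H2-C6 has to be made and the bond H2-C2 has to be broken: what is this step, and what margin do I keep when I estimate the reaction energy of a further step like it?

As drawn, from left to right, this step is a 1,2-shift of hydrogen in a singlet carbene.

Start with the left side of the drawing. The reactant `[CH3:2][C:6][Br:3]` is the carbene, and its divalent carbon is C6, which bears Br3 and has no hydrogen. Its neighbour C2 is a methyl carbon, and H2 is one of the three hydrogens on it. The product `[CH2:2]=[CH:6][Br:3]` is bromoethene, a single molecule with a carbon-carbon double bond. In it, C2 is a methylene end with two hydrogens, and the former H2 stands on C6 beside Br3. C2-C6, drawn as a single bond in the reactant, rises to a double bond in the product. Counted by bond order, C6 has two bonds in the reactant and four in the product.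

The class is one in which one molecule becomes another; both reaction energies are differences between the reactant and the product, each at its lowest located minimum, product side less reactant side; a single level serves throughout, B3LYP-D3(BJ)/def2-SVP in the gas phase, for geometries and harmonic frequencies too. A correction of +1.7 kcal/mol leads from this step's reaction energy of -59.3 kcal/mol in electronic energy to -57.6 kcal/mol with zero-point energy. Every vibration keeps some energy even at absolute zero, its zero-point energy; as many molecules leave as entered, and what changes is how stiff the vibrations are. Over 14,077 computed steps of every class in which one molecule becomes another (up to 26 non-hydrogen atoms), the middle one of the corrections is 0.0 kcal/mol; four in five stay between -0.9 kcal/mol and +1.8 kcal/mol; for a step whose class is not counted, that gives: the electronic reaction energy as it stands, margin 1.8 kcal/mol. Among 117 counted steps of this class the median correction is +1.6 kcal/mol; +0.8 kcal/mol to +2.0 kcal/mol holds four in five; this step lies inside that range. The reaction energy with zero-point energy of a further step of this class is estimated by its electronic reaction energy plus 1.6 kcal/mol, the margin being 0.8 kcal/mol (how far that range reaches from its median); both margins are on the correction between the two kinds of energy, neither on the level's own error. Here the rule by the count of molecules leaves -59.3 kcal/mol as it stands, and the calculation gives -57.6 kcal/mol: a gap of 1.7 kcal/mol, inside that rule's margin of 1.8 kcal/mol. By the class's median, -59.3 kcal/mol plus 1.6 kcal/mol, the estimate for this step is -57.7 kcal/mol: a gap of 0.1 kcal/mol to the computed -57.6 kcal/mol, inside the class's margin of 0.8 kcal/mol; of the two the class's rule lands nearer.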